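Both paths start from the same two molecules, `C[C:3]#[N+:2][O-:4]` and `C/[CH:8]=[CH:7]\Cl`. One molecule offers a carbon end, C3, and an oxygen end, O4, with N2 between them. The other offers the two carbons of its double bond: C7 carries the chlorine and C8 carries a methyl group. A ring of five atoms can close in two orientations, and that is the fork.

Which bonds belong to each path? On the chloro-bearing carbon at carbon path, C3-C7 forms and O4-C8 forms, and the product is `C[C:3]1=[N:2][O:4][C@@H:8](C)[C@H:7]1Cl`. On the chloro-bearing carbon at oxygen path, C3-C8 forms and O4-C7 forms, and the product is `C[C:3]1=[N:2][O:4][C@H:7](Cl)[C@@H:8]1C`. In both drawings the triple bond C3-N2 becomes a double bond, and the alkene double bond drops to a single bond. Each product is a five-membered ring that holds one nitrogen and one oxygen; what differs is the ring atom next to the chlorine-bearing carbon.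

Three questions are open. How far apart are the reacting ends at each transition state? How far have the new bonds come there? How high is each barrier?

The distances come up at the outset. The optimised saddle point has C3-C7 at 2.19 Å and O4-C8 at 2.29 Å at the transition state of the chloro-bearing carbon at carbon path. For the other orientation the calculation finds C3-C8 at 2.17 Å and O4-C7 at 2.35 Å at the transition state of the chloro-bearing carbon at oxygen path. In each case the reacting atoms form a ring of five atoms.

How far have the new bonds come? A word on the measure is needed: by bond order is meant the Wiberg bond order in the IAO basis, at B3LYP-D3(BJ)/def2-SVP. On that measure, the mean share of their change in bond order that the two forming bonds have made at the transition state of the chloro-bearing carbon at carbon path, 28%, and that at the transition state of the chloro-bearing carbon at oxygen path, 27%, are about the same. As to the position along the path, the transition state is early in both paths.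

How evenly do the changing bonds move at each saddle point? In the calculation, the synchronicity at the transition state of the chloro-bearing carbon at carbon path, 0.90, is larger than that at the transition state of the chloro-bearing carbon at oxygen path, 0.78.

Now the energies, and with them a convention: energies are given in electronic energy at ωB97M-V/def2-TZVP//B3LYP-D3(BJ)/def2-SVP in the gas phase, unless something else is named, and a barrier is counted from the separated molecules. Where do the two products lie relative to the starting molecules? Computed for both rings, the reaction energy in electronic energy between the separate, relaxed molecules of the two sides at ωB97M-V/def2-TZVP//B3LYP-D3(BJ)/def2-SVP in the gas phase on the chloro-bearing carbon at carbon path, -49.0 kcal/mol, is higher than that on the chloro-bearing carbon at oxygen path, -50.2 kcal/mol.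

How high is each barrier from the common zero? According to the calculation, from the chloro-bearing carbon at carbon path to the chloro-bearing carbon at oxygen path the barrier in electronic energy above the separated molecules at ωB97M-V/def2-TZVP//B3LYP-D3(BJ)/def2-SVP in the gas phase goes up by 2.1 kcal/mol, from 15.1 kcal/mol to 17.2 kcal/mol.

Which orientation comes out of that comparison? On these barriers, the chloro-bearing carbon at carbon path is favoured over the chloro-bearing carbon at oxygen path, of the paths computed.

What do the barriers look like at the level of the geometries themselves? There, the barrier in electronic energy above the separated molecules at B3LYP-D3(BJ)/def2-SVP in the gas phase on the chloro-bearing carbon at oxygen path, 12.8 kcal/mol, is higher than that on the chloro-bearing carbon at carbon path, 10.6 kcal/mol.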